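`C[C@@]1(C=O)C[C@@H:6]2[CH:5]=[N:2][C@@:8]1(C)[N:3]=[N:7]2`

C8 carries a methyl group and is bonded to a quaternary carbon that bears a second methyl group and a formyl group. C6 carries one hydrogen and is bonded to a methylene group, which links it to that same quaternary carbon. C5 carries one hydrogen, and N2, N3 and N7 carry no substituent.

The reactant `C[C@@]12N=C[C@@H](C[C@@]1(C)C=O)N=N2` is a bridged bicycle of eight ring atoms: three bridges of two atoms each join two bridgehead carbons, and each of its three rings has six members. With its atoms labelled, the same molecule is `C[C@@]1(C=O)C[C@@H:6]2[CH:5]=[N:2][C@@:8]1(C)[N:3]=[N:7]2`. The bridgeheads are C6 and C8. One bridge runs from C6 through C5 and N2 to C8, with a double bond between C5 and N2. A second runs from C8 through N3 and N7 to C6, with a double bond between the two nitrogens. The third is the carbon bridge, made up of the quaternary carbon and the methylene group.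

No new bond forms in this reaction. C8-N3 breaks and N7-C6 breaks, so the bridge of two nitrogens leaves the bicycle as dinitrogen, `[N:7]#[N:3]`, and N3-N7 rises to a triple bond. In the same step, C8-N2 rises to a double bond, C5-N2 drops to a single bond and C6-C5 rises to a double bond.

The organic product is `C[C:8]1=[N:2][CH:5]=[CH:6]C[C@@]1(C)C=O`, a single ring of six atoms, one nitrogen and five carbons. In it, C8 still carries its methyl group and remains bonded to the quaternary carbon, which still bears its methyl and formyl groups. The methylene group still stands between the quaternary carbon and C6, and C6 and C5 each retain their hydrogen.

As drawn, this reaction is a retro-Diels-Alder loss of dinitrogen from the bicyclic adduct of an azine and an alkene; a card of that class is counted over 40 such reactions that we have computed ourselves, each with a path that joins its two ends; all of them start from the adduct of a 1,2,4-triazine and a 1,1-disubstituted alkene. Energies are electronic energies at ωB97M-V/def2-TZVP//B3LYP-D3(BJ)/def2-SVP in the gas phase; a barrier counts from the minimum at the reactant end of the path. The card's barriers have a median of 10.2 kcal/mol; eight of ten lie between 9.3 kcal/mol and 11.2 kcal/mol. The card's test on itself: each member is left out in turn and given the median of the others; the mean absolute error is 0.7 kcal/mol, and 100% of the estimates lie within two kcal/mol. Left out in its turn, this reaction is given 10.2 kcal/mol. Computed for this reaction itself, the barrier is 10.3 kcal/mol. Among the card's barriers this one lies inside the span that holds eight of ten. The estimate came out 0.1 kcal/mol too low, a miss smaller than the card's mean error of 0.7 kcal/mol. At the saddle point, for C8-N3 the card's middle eight tenths run from 1.80 Å to 1.87 Å, the card's estimate is 1.82 Å, the calculated length 1.81 Å; for N7-C6 the card's middle eight tenths run from 1.77 Å to 1.84 Å, the card's estimate is 1.82 Å, the calculated length 1.83 Å. As judged by how far its bonds have changed, the saddle point is early.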